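The ring of reacting atoms at the saddle point of `C[N:4](O)[C:2](=O)C[C:6](N)=[O:8]>>C[N:4](O)[C:6]1(N)C[C:2](=O)[O:8]1` has four atoms: N4, C2, O8 and C6. Sorted by what happens to the bonds, this step stands with steps that start from one molecule, from two public data sets, recomputed at one level, in which likewise a carbon-nitrogen bond forms, a carbon-oxygen bond forms, a carbon-nitrogen bond breaks and a carbon-oxygen double bond becomes a single bond. For the class it counts which bonds change and which of them share an atom, nothing else in the molecule; no member has more than 9 non-hydrogen atoms. The reactant is an open chain, two amide groups joined through a single methylene carbon. One amide carbon, C2, carries a carbonyl oxygen and is bonded to N4, a nitrogen that bears a methyl group and a hydroxyl group. The other amide carbon, C6, carries the carbonyl oxygen O8 and an unsubstituted amino group. Of the four reacting atoms, N4 and C2 belong to one amide group, C6 and O8 to the other. The N4-C2 bond, the linkage of the substituted amide, breaks, and a new N4-C6 bond forms. In the same step the C2-O8 bond forms and C6-O8 drops to a single bond. The product holds a new four-membered lactone ring made of O8, C2, the methylene carbon and C6. C2 now bears the ring oxygen O8 besides its carbonyl oxygen, and C6 is a saturated carbon bearing O8, N4, the amino group and the methylene carbon. In this class one molecule passes through the saddle point; its barriers here are measured from the minimum at the reactant end of the path, at B3LYP-D3(BJ)/def2-SVP, gas phase, on that level's own geometries and harmonic frequencies. No vibration is ever at rest; what all of them keep at absolute zero is the zero-point energy, and its change enters the barrier. With zero-point energy the barrier of this step reads 73.5 kcal/mol, in electronic energy 75.4 kcal/mol: they differ by the correction, -1.9 kcal/mol. Among 104 steps of this class the correction runs from -3.2 kcal/mol to -0.8 kcal/mol in four cases of five, with -1.8 kcal/mol as its median; the step told here lies inside that range. Taking 1.8 kcal/mol off the electronic barrier of each of these steps gave the one with zero-point energy to within 1.4 kcal/mol in at least four cases in five: the margin to keep. Here: 75.4 kcal/mol less 1.8 kcal/mol leaves 73.6 kcal/mol, against 73.5 kcal/mol computed: 0.1 kcal/mol apart, inside the margin.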